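`[CH:5]#[CH:7].c1cncc([S:2][OH:6])c1>>c1cncc([S@:2]([CH:7]=[CH2:5])=[O:6])c1`

`[CH:5]#[CH:7].C1CC([S:2][OH:6])C1>>C1CC([S@:2]([CH:7]=[CH2:5])=[O:6])C1`

The pair shown is made of two reactions of a single class: each time, from left to right as drawn, a syn addition of a sulfenic acid to an alkyne over five centres, giving the vinyl sulfoxide.

In the 3-pyridyl member and the cyclobutyl member alike, the left-hand side holds two molecules: the alkyne, with C5 and C7 joined by a triple bond, and a sulfenic acid, in which S2 carries O6 and O6 carries H6. The right-hand side of each holds one molecule, the vinyl sulfoxide. There S2 is bonded to O6 and to C7, and the sulfur-oxygen bond is drawn double. The vinyl group consists of C7 and C5, joined by a double bond, with the former H6 on C5. Two bonds are new on the right-hand side, C7-S2 and C5-H6. The O6-H6 bond is gone. The one group that is changed is the group on S2: the 3-pyridyl group in the 3-pyridyl member, the cyclobutyl group in the cyclobutyl member. S2 is an atom whose bonds change, and on both sides of each reaction the group sits directly on it. The pyridine ring has six ring atoms, one of them nitrogen, and one ring carbon separates that nitrogen from the carbon that bears the sulfur. The cyclobutyl ring has four carbons.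

The four reaction energies are electronic energies, computed for the gas phase; at neither level is a structure relaxed again: reactants and products stand as optimised at B3LYP-D3(BJ)/def2-SVP; a reaction energy is, for both members, the difference between the separate, relaxed molecules of the two sides, left-hand side subtracted from right-hand side; lower means more negative or less positive, and a lower member is named only where the two differ by more than 1.0 kcal/mol. At M06-2X/def2-TZVP the 3-pyridyl member shows a reaction energy of -27.7 kcal/mol, the cyclobutyl member one of -30.8 kcal/mol; the difference comes to 3.1 kcal/mol, and the lower value belongs to the cyclobutyl member. The reaction energies at ωB97M-V/def2-TZVP are -30.6 kcal/mol (the 3-pyridyl member) and -33.0 kcal/mol (the cyclobutyl member); the cyclobutyl member's reaction energy is the lower of the two, by 2.4 kcal/mol. Run the cyclobutyl member's reaction forwards and the 3-pyridyl member's backwards, on paper: the energy of that exchange is the cyclobutyl member's reaction energy less the 3-pyridyl member's. On going from M06-2X/def2-TZVP to ωB97M-V/def2-TZVP the reaction energy of the 3-pyridyl member shifts by -2.9 kcal/mol, the one of the cyclobutyl member by -2.2 kcal/mol; the difference reads -3.1 kcal/mol at M06-2X/def2-TZVP and -2.4 kcal/mol at ωB97M-V/def2-TZVP and so changes by 0.7 kcal/mol. The count for this class covers 279 pairs built from 200 reactions: a pair's difference changes by a median of 0.2 kcal/mol, against 2.9 kcal/mol for a reaction energy alone, both as sizes; in eight pairs out of ten the change is 0.7 kcal/mol or less; of 184 pairs with a lower member at M06-2X/def2-TZVP, that member is still the lower at ωB97M-V/def2-TZVP in 170, the other one in none, and the call is too close in 14; this pair is one of the pairs counted for the class. On a further pair from this class, the difference at M06-2X/def2-TZVP is kept as the estimate at ωB97M-V/def2-TZVP, with 0.7 kcal/mol either way covering eight cases out of ten; the lower member stays the lower in 170 of 184 pairs that can be ranked; one reaction energy alone shifts by 2.9 kcal/mol in the median, at least double the 0.2 kcal/mol of a difference; the 0.7 kcal/mol reflects how the differences scatter, not how accurate either level is. In this pair the difference changes by 0.7 kcal/mol, within the rule's 0.7 kcal/mol; the cyclobutyl member stays the lower member, at M06-2X/def2-TZVP and at ωB97M-V/def2-TZVP.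

How often such an estimate holds was counted on some computed cases of the class; for further cases it may hold less often.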